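I start at the reactant end, with every bond still as drawn. The molecule is `C[CH:6]([CH3:4])[C@@H:1](C)[OH:9]`. I read the connections. C1 carries the hydroxyl group, O9 with H9 on it. C1 is bonded to C6. C6 carries a methyl group whose carbon is C4, and one hydrogen on C4 is H4.

Now the products. I get `C[CH:6]=[CH2:4]`, `C[CH:1]=[O:9]` and `[H][H]`. One molecule becomes three.

I list what has to happen. C6-C1 breaks. C4-H4 breaks. O9-H9 breaks. H4-H9 forms. C6-C4 rises to a double bond. C1-O9 rises to a double bond. Three bonds break and one forms.

I trace the reacting atoms round: C1, O9, H9, H4, C4, C6, and back to C1. At the transition state the reacting atoms form a ring of six atoms.

My questions are these. Where do the four bonds stand near the start of the stretch in which they change, and what is the energy there? Where do they stand near the middle? How do C4-H4 and O9-H9 change relative to each other along the path? Where does the transition state lie? How high is the barrier?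

I need conventions before any number. For the energies, what follows is electronic energy at B3LYP-D3(BJ)/def2-SVP in the gas phase wherever nothing else is named, with each barrier counted from the minimum at the reactant end of the path. For the bonds, the bond orders are of Wiberg's kind, in the IAO basis and the charges are IAO charges.

I walk from the reactant end. My eyes go to the gap between the two hydrogens and to the carbon-carbon bond that holds the two fragments. In the calculation, at 3% of the stretch of the path in which the bonds change the electronic energy at B3LYP-D3(BJ)/def2-SVP in the gas phase is 29.8 kcal/mol above the minimum at the reactant end of the path, with H4-H9 at 1.55 Å (bond order 0.02), C4-H4 at 1.10 Å (0.93), C6-C1 at 1.99 Å (0.84), O9-H9 at 0.99 Å (0.84).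

I move on along the path. The things to watch now are the two hydrogens, each still held by its old partner, and the distance between them. I pick a point close to the middle of the stretch, where at 48% of that stretch the energy is 79.5 kcal/mol, with H4-H9 at 0.97 Å (bond order 0.42), C4-H4 at 1.52 Å (0.43), C6-C1 at 2.21 Å (0.45), O9-H9 at 1.30 Å (0.42).

Next, the question about the carbon-hydrogen bond and the oxygen-hydrogen bond. The computed path shows that along the path C4-H4 and O9-H9 change together.

Is there a pause anywhere on the way? As for the shape, the path has a single stage.

Now the position of the top. On this path the transition state comes at 55% of the stretch of the path in which the bonds change.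

Only the height is left. The climb to the saddle point comes out as a barrier of 81.0 kcal/mol in electronic energy above the minimum at the reactant end of the path at B3LYP-D3(BJ)/def2-SVP in the gas phase. On the same geometries, the second level gives a barrier of 90.6 kcal/mol in electronic energy above the minimum at the reactant end of the path at ωB97M-V/def2-TZVP//B3LYP-D3(BJ)/def2-SVP in the gas phase.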